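Question: what changes at the reacting atoms of `CCC[CH2:1][C:9][O:6]C>>CCC/[CH:1]=[CH:9]\[O:6]C`, and how does this step stand within its class?

C9 carries a methoxy group through O6, and C1 next to it carries a propyl chain and two hydrogens, one of them H1. The step drawn here, read from left to right, is a 1,2-shift of hydrogen in a singlet carbene. On the left the molecule is a carbene: C9 has two bonded partners, C1 and O6, and stands at the end of an unbranched chain of five carbons. On the right the molecule is an enol ether, a pentene with the methoxy group on its end carbon C9. H1 passes from C1 to C9: the bond H1-C9 forms and H1-C1 breaks. C1-C9 rises to a double bond. In the product C1 bears the propyl chain and one hydrogen, C9 bears O6 and the former H1, and as drawn the propyl chain and the methoxy group stand cis across the double bond.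

One set of geometries, optimised at B3LYP-D3(BJ)/def2-SVP, serves both levels; electronic energies in the gas phase are used throughout; reaction energies are differences between the reactant and the product, each at its lowest located minimum. This step's reaction energy is -42.6 kcal/mol at B3LYP-D3(BJ)/def2-SVP and -38.9 kcal/mol at ωB97M-V/def2-TZVP: a shift of +3.7 kcal/mol. For this class (117 counted steps), the same change of level shifts the reaction energy by +3.7 kcal/mol in the median, by +2.6 kcal/mol to +5.4 kcal/mol in eight of ten; among those counted, this step lies inside that span. As to a further step of the class, add 3.7 kcal/mol to the value at B3LYP-D3(BJ)/def2-SVP, and the result estimates its reaction energy at ωB97M-V/def2-TZVP, usually to within 1.7 kcal/mol, that span's farthest reach from its median; the margin is on the shift between the two levels alone, not on how accurate either level is. Worked on this step, -42.6 kcal/mol plus 3.7 kcal/mol makes -38.9 kcal/mol: the value at ωB97M-V/def2-TZVP, to the tenth.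

How often such an estimate holds was counted on some computed cases of the class; for further cases it may hold less often.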